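`O=C(c1cccc([C:7]#[N+:6][S-:5])c1)C(F)(F)F.Br[C:1]#[CH:3]`

C7-C1 and S5-C3 are the two bonds a chemist has to make here, and this is the drawing they come from: `O=C(c1cccc([C:7]#[N+:6][S-:5])c1)C(F)(F)F.Br[C:1]#[CH:3]>>O=C(c1cccc(-[c:7]2[n:6][s:5][cH:3][c:1]2Br)c1)C(F)(F)F`. As drawn, from left to right, this step is a 1,3-dipolar cycloaddition of a nitrile sulfide to an alkyne. The nitrile sulfide is a chain of three atoms, C7, N6 and S5, attached to a benzene ring. C7 carries that ring and has a triple bond to N6, and N6 is bonded on to S5. N6 has a formal plus charge and S5 a formal minus charge. Meta to C7 on the same benzene ring sits a ketone whose carbonyl carbon also bears a trifluoromethyl group. The partner is bromoacetylene, a two-carbon alkyne: C1 carries the bromine, C3 carries a hydrogen, and the triple bond C1-C3 joins them. On the product side there is one molecule with no formal charges. It holds a five-membered ring of three carbons, one nitrogen and one sulfur, attached to the benzene ring. C7-C1 is a new bond between the nitrile sulfide carbon and the bromine-bearing alkyne carbon. S5-C3 is a new bond between the sulfur end and the hydrogen-bearing alkyne carbon. Neither C7-N6 nor C1-C3 is a triple bond on the product side; both are now bonds of the ring. In the product the bromine on C1 stands beside the carbon that bears the benzene ring, and the hydrogen on C3 stands beside the sulfur. Reaction energies are differences between the separate, relaxed molecules of the two sides; electronic energies in the gas phase are used throughout; one set of geometries, optimised at B3LYP-D3(BJ)/def2-SVP, serves both levels. At B3LYP-D3(BJ)/def2-SVP this step's reaction energy is -85.4 kcal/mol; at ωB97M-V/def2-TZVP it is -92.7 kcal/mol, a shift of -7.3 kcal/mol. For this class (396 counted steps), the shift has its median at -6.5 kcal/mol; -8.3 kcal/mol to -4.7 kcal/mol holds eight of ten; this step is among those counted and lies inside that span. For a further step in this class, take 6.5 kcal/mol off the value at B3LYP-D3(BJ)/def2-SVP, and the result estimates that step's reaction energy at ωB97M-V/def2-TZVP, give or take 1.8 kcal/mol, that span's farthest reach from its median; that margin is on the change of level alone. This step by the rule: -85.4 kcal/mol less 6.5 kcal/mol comes to -91.9 kcal/mol; the value computed at ωB97M-V/def2-TZVP is -92.7 kcal/mol; the difference, 0.8 kcal/mol, is inside the margin.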